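The starting material is an acetal-type carbon that carries a cyanate group, a vinyl group and a phenoxy group; the product is a cyclohexadienone with an allyl-type side chain ending in an enol cyanate.
`N#CO[C@@H:1]([CH:12]=[CH2:6])[O:2][c:9]1[cH:3][cH:13][cH:11][cH:7][cH:4]1>>N#CO/[CH:1]=[CH:12]/[CH2:6][C@H:3]1[C:9](=[O:2])[CH:4]=[CH:7][CH:11]=[CH:13]1`
One bond forms, C3-C6, and one bond breaks, O2-C1. The transition state has a chair shape.

Reactant end of the path, transition state, product end: in that order, the labelled atoms' IAO charges, at B3LYP-D3(BJ)/def2-SVP, in e: C3 -0.16, -0.15, -0.15; C9 0.19, 0.27, 0.35; O2 -0.32, -0.46, -0.42; C1 0.28, 0.17, 0.05; C12 -0.14, -0.20, -0.16; C6 -0.25, -0.20, -0.21; C13 -0.13, -0.13, -0.11; C11 -0.15, -0.15, -0.16; C7 -0.12, -0.13, -0.10; C4 -0.19, -0.19, -0.19.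

O2 is the phenoxy oxygen of the drawing, joined to the ring on one side and to the carbon bearing the cyanate group on the other, and it ends as the ketone oxygen of the dienone. In the calculation, on the way to the transition state O2 has become more negative by 0.14 e: the largest such shift among the labelled atoms. Taken together, the labelled atoms bear more charge, whatever its sign, at the transition state than at either end of the path.

Again reactant end, transition state, product end of the path: the Wiberg orders (IAO basis, at B3LYP-D3(BJ)/def2-SVP) of the bonds that change: C3-C6 0.00, 0.37, 0.94; O2-C1 1.02, 0.27, 0.01; C9-O2 1.00, 1.44, 1.79; C1-C12 1.01, 1.46, 1.87; C3-C9 1.37, 1.17, 0.95; C12-C6 1.96, 1.42, 1.03; C3-C13 1.45, 1.26, 1.03; C9-C4 1.39, 1.19, 1.08; C13-C11 1.42, 1.58, 1.81; C11-C7 1.45, 1.28, 1.13; C7-C4 1.42, 1.60, 1.74.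

O2-C1 is the bond from the phenoxy oxygen to the acetal-type carbon. C3-C6 joins the ring carbon next to the oxygen-bearing one to the methylene end of the vinyl group. By the computed bond orders, among the bonds that form or break the one furthest along at the transition state is O2-C1, which breaks, at 74% of its change in bond order; the one least far along is C3-C6, which forms, at 39%.

Two of the changing bonds end at O2: the one to the side chain, and the one to the ring, which is drawn single in the starting ether and double in the dienone. Added up over the changing bonds that end at one atom, the Wiberg orders at the reactant end of the path, at the transition state and at the product end come to: O2 (O2-C1 and C9-O2): 2.02, 1.71, 1.80, at the transition state neither lowest nor highest by as much as 0.10.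

For this shift of the allyl unit from the oxygen to the ring carbon, the calculation finds a 43.8 kcal/mol barrier in electronic energy above the reactant at its lowest located minimum at ωB97M-V/def2-TZVP//B3LYP-D3(BJ)/def2-SVP in the gas phase.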